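`FC(F)[C:1]#[C:8][CH2:9][O:2][S:7]c1ccccc1`

Both reactions share one skeleton: a carbon-carbon triple bond between C1 and C8, a methylene carbon C9 on C8, then oxygen O2, then sulfur S7, and a phenyl ring on the sulfur. The labelled reaction of the difluoromethyl member is `FC(F)[C:1]#[C:8][CH2:9][O:2][S:7]c1ccccc1>>FC(F)[C:1](=[C:8]=[CH2:9])[S@@:7](c1ccccc1)=[O:2]`. The pentafluorophenyl member starts from `Fc1c(F)c(F)c([C:1]#[C:8][CH2:9][O:2][S:7]c2ccccc2)c(F)c1F`, with the chain and its labels unchanged. In each reaction C1-S7 forms and C9-O2 breaks, while C1-C8 drops from a triple to a double bond, C8-C9 rises to a double bond and O2-S7 rises to a double bond. The reacting atoms C1, C8, C9, O2 and S7 form a ring of five atoms at the transition state.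

One thing differs: the group on C1, difluoromethyl in one reaction and pentafluorophenyl in the other. C1 gains the bond to sulfur, and the change sits directly on that reacting atom. What does this replacement do to the barrier? How long are the forming and breaking bonds at each transition state, what charges sit on the reacting atoms, and where does each step end?

The level is ωB97M-V/def2-TZVP//B3LYP-D3(BJ)/def2-SVP in the gas phase, the energies are given in electronic energy and a barrier is counted from the minimum at the reactant end of the path, unless something else is named. On the barrier itself, going from the pentafluorophenyl member to the difluoromethyl member lowers the barrier in electronic energy above the minimum at the reactant end of the path at ωB97M-V/def2-TZVP//B3LYP-D3(BJ)/def2-SVP in the gas phase by 7.1 kcal/mol, from 26.2 kcal/mol to 19.1 kcal/mol.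

Now the two transition states. By bond order is meant the Wiberg bond order in the IAO basis, by charge the IAO charge, at B3LYP-D3(BJ)/def2-SVP. The group stands on C1. The bond to look at next is C1-S7, the new link to sulfur: C1-S7 at the transition state of the pentafluorophenyl member, 2.42 Å, is longer than that bond at the transition state of the difluoromethyl member, 2.21 Å. Across the ring stands the breaking bond, where C9-O2 at the transition state of the difluoromethyl member, 1.82 Å, is shorter than that bond at the transition state of the pentafluorophenyl member, 2.03 Å. As for the place of the saddle point on the path, the transition state is central in both members.

Charges come next, starting at the carbon that bears the group: the charge on C1 at the transition state of the difluoromethyl member, -0.14 e, is more negative than that at the transition state of the pentafluorophenyl member, -0.08 e. At the methylene carbon, the charge on C9 at the transition state of the pentafluorophenyl member, -0.17 e, is more negative than that at the transition state of the difluoromethyl member, -0.12 e. On the sulfur-oxygen unit, the charge on O2 at the transition state of the difluoromethyl member, -0.64 e, is more positive than that at the transition state of the pentafluorophenyl member, -0.67 e, and the charge on S7 at the transition state of the pentafluorophenyl member, 0.74 e, and that at the transition state of the difluoromethyl member, 0.75 e, are about the same.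

Where does each step end? The product of the difluoromethyl member is `C=C=C(C(F)F)[S@](=O)c1ccccc1`, and that of the pentafluorophenyl member is `C=C=C(c1c(F)c(F)c(F)c(F)c1F)[S@](=O)c1ccccc1`. In the calculation, the reaction energy in electronic energy between the minima at the two ends of the path at ωB97M-V/def2-TZVP//B3LYP-D3(BJ)/def2-SVP in the gas phase for the difluoromethyl member, -3.2 kcal/mol, is lower than that for the pentafluorophenyl member, 2.4 kcal/mol.

Does the C9-O2 distance at the transition state go along with the barrier here?

In this pair the lower barrier in electronic energy above the minimum at the reactant end of the path at ωB97M-V/def2-TZVP//B3LYP-D3(BJ)/def2-SVP in the gas phase goes with the shorter C9-O2 distance at the transition state. By experiment this kind of rearrangement runs downhill, even where a calculation makes it uphill: in solution, propargylic sulfenates as a rule turn wholly into the allenyl sulfoxides.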